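`CC(=O)OC[C:2]([C-:4](C#N)[N+:6](C)=[CH2:1])=[O:8]`

The reacting atoms of this case carry few groups, and each can be read off the drawing. C1 is a methylene end, doubly bonded to N6, and N6 bears a methyl group and the formal positive charge. C4, joined to N6, bears the cyano group and the formal negative charge. C2, next to C4, is a carbonyl carbon with O8 as its oxygen, and its remaining substituent is a methylene group that leads on to the ester group. The atoms therefore run as a chain: C1, N6, C4, C2, O8.

The reaction as drawn is `CC(=O)OC[C:2]([C-:4](C#N)[N+:6](C)=[CH2:1])=[O:8]>>CC(=O)OC[C:2]1=[C:4](C#N)[N:6](C)[CH2:1][O:8]1`. As drawn, from left to right, this step is a ring closure of an acyl azomethine ylide to a 4-oxazoline.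

The product as drawn holds a five-membered ring. The new bond of the step is C1-O8, which joins the two ends of the chain. In the same step, N6-C1 drops to a single bond, C2-O8 drops to a single bond, and C4-C2 rises to a double bond. The formal positive charge on N6 and the formal negative charge on C4 are both absent from the product as drawn. Around the ring, N6 keeps its methyl group, C4 keeps its cyano group and C2 keeps its ester-bearing side chain, while C1 now stands between N6 and O8.

For the energy of this change, the structures give way to the calculation. Energies are given in electronic energy at B3LYP-D3(BJ)/def2-SVP in the gas phase, unless something else is named, and a barrier is counted from the minimum at the reactant end of the path. By bond order is meant the Wiberg bond order in the IAO basis, by charge the IAO charge. The path has a single stage.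

The atoms to look at along the path are C1 and O8. 2% into the stretch of the path in which the bonds change, the electronic energy at B3LYP-D3(BJ)/def2-SVP in the gas phase stands at 5.2 kcal/mol above the minimum at the reactant end of the path; C1-O8 is 2.42 Å long (bond order 0.14).

Where does the transition state lie? The transition state lies at 49% of the stretch of the path in which the bonds change.

How high is the barrier? The calculation gives a barrier of 7.6 kcal/mol in electronic energy above the minimum at the reactant end of the path at B3LYP-D3(BJ)/def2-SVP in the gas phase. Beside it stands a barrier of 5.6 kcal/mol in electronic energy above the minimum at the reactant end of the path at ωB97M-V/def2-TZVP//B3LYP-D3(BJ)/def2-SVP in the gas phase.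

How far has the bond change come at that saddle point? Judged by how far the bond change has come at the transition state, 35% (under 40% early, over 60% late), the transition state is early; the per cent of the stretch says where it lies on the way, which is another measure.

At what point of the stretch does the new bond reach the middle of its change? C1-O8 reaches half of its change at 62% of the stretch of the path in which the bonds change.

The bond to look at here is C1-O8. 97% into the stretch of the path in which the bonds change, the electronic energy at B3LYP-D3(BJ)/def2-SVP in the gas phase stands at 0.9 kcal/mol below the minimum at the reactant end of the path; C1-O8 is 1.52 Å long (bond order 0.83). At 97% of that stretch the path is not yet at its end: the energy there lies 2.1 kcal/mol above the minimum at the product end of the path. The step as drawn has a reaction energy of -3.0 kcal/mol in electronic energy between the minima at the two ends of the path at B3LYP-D3(BJ)/def2-SVP in the gas phase.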